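In this case the forecaster had the two structures, the bonds that change, the level and the medium, and nothing more. Hidden from it were every energy, every distance, every bond order and every charge along the path. The step is drawn as `C[Se@@:8](=[O:6])[CH2:7]/[CH:9]=[CH:2]/c1ccc(Cl)cc1>>C[Se:8][O:6][C@@H:2](c1ccc(Cl)cc1)[CH:9]=[CH2:7]`.

The step drawn here, read from left to right, is a [2,3]-sigmatropic rearrangement of an allylic sulfoxide or selenoxide (the Mislow-Evans type).

On the left, Se8 has three neighbours: the methyl carbon, the oxygen O6 and the methylene carbon C7. C7 is joined to C9, and C9 is double-bonded to C2, which bears a hydrogen and an aryl ring with a chlorine opposite the point of attachment. On the right, Se8 has two neighbours, the methyl carbon and O6. O6 now links Se8 to C2, and C2 has become a stereocentre with four neighbours: the oxygen, a hydrogen, the aryl ring and the vinyl unit made of C9 and C7. The methyl group and the aryl ring are drawn alike on both sides. Read from the drawing, C2-O6 forms and C7-Se8 breaks. C9-C7 rises to a double bond, C2-C9 drops to a single bond, and Se8-O6 drops to a single bond. The reacting atoms Se8, O6, C2, C9 and C7 form a ring of five atoms at the transition state.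

From these structures alone, the forecaster expected an easy step. It reasoned that the oxygen on selenium would be nucleophilic. The forecaster judged the selenium-carbon bond to be long and weak, and it thought that bond would be readily surrendered. The forecaster expected a barrier below those of the corresponding sulfur systems because the selenium-carbon bond should be weaker and selenium should be a softer centre. The forecaster argued that a strong carbon-oxygen bond gained at the cost of a weak carbon-selenium bond would make the step clearly downhill. The forecaster inferred from this that the transition state should sit on the reactant side of the path and be early. The forecaster pictured C2-O6 as still long at that point, and it expected C7-Se8 to be stretched only modestly from its normal length. The forecaster guessed one figure for the barrier and one for each of these two distances.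

Now the path itself. The path has a single stage. Here the level is ωB97M-V/def2-TZVP//B3LYP-D3(BJ)/def2-SVP in the gas phase, energies are told in electronic energy and a barrier is measured from the minimum at the reactant end of the path, save where something else is named. For the climb to the saddle point, the calculation gives a 16.3 kcal/mol barrier above the minimum at the reactant end of the path, in electronic energy at ωB97M-V/def2-TZVP//B3LYP-D3(BJ)/def2-SVP in the gas phase. The blind forecast of 14.0 kcal/mol for the barrier in electronic energy above the minimum at the reactant end of the path at ωB97M-V/def2-TZVP//B3LYP-D3(BJ)/def2-SVP in the gas phase proved 2.3 kcal/mol too low. For the step as a whole there comes a reaction energy of -12.4 kcal/mol between the minima at the two ends of the path, in electronic energy at ωB97M-V/def2-TZVP//B3LYP-D3(BJ)/def2-SVP in the gas phase.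

Geometry is the next matter, beginning with the new carbon-oxygen link. The product end of the path shows C2-O6 at 1.43 Å at the product end of the path. The optimised saddle point has C2-O6 at 2.12 Å at the transition state. The forecast of 2.10 Å for C2-O6 proved 0.02 Å too short, which counts as a hit.

The selenium-carbon link is the other distance to examine. The reactant structure has C7-Se8 at 2.05 Å at the reactant end of the path. The optimised saddle point carries C7-Se8 at 2.61 Å at the transition state. The forecast of 2.40 Å for C7-Se8 proved 0.21 Å too short.

Charges and bond orders describe the electronic side of these same structures. By bond order is meant the Wiberg bond order in the IAO basis, by charge the IAO charge, at B3LYP-D3(BJ)/def2-SVP. The reactant end shows Se8 with a charge of 1.07 e at the reactant end of the path and O6 with a charge of -0.86 e. Its two carbon termini carry C7 with a charge of -0.39 e and C2 with a charge of -0.12 e. The saddle point shows Se8 with a charge of 0.71 e at the transition state and O6 with a charge of -0.72 e. Its two carbon termini carry C7 with a charge of -0.28 e and C2 with a charge of -0.03 e.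

The bond orders of the saddle point cover the whole ring. For the two bonds drawn as forming and breaking, the calculation has C2-O6 with a bond order of 0.32 and C7-Se8 with a bond order of 0.34. The remaining ring bonds appear as C9-C7 with a bond order of 1.51, C2-C9 with a bond order of 1.39 and Se8-O6 with a bond order of 1.16.

How far has each of the two drawn bonds come? C2-O6 has made 31% of its change in bond order, and C7-Se8 has made 56% of its change in bond order. At the transition state, C7-Se8 is further along than C2-O6. The two forming and breaking bonds have made 44% of their change in bond order on average at the transition state, and the structure has a synchronicity of 0.71 at the transition state.

That leaves the place of the saddle point along the path. The blind forecast that the transition state would be early does not hold: this is a central transition state.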